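`[CH:1]#[N+:3][O-:2].N#CC[N:4]=[CH2:9]>>N#CC[N:4]1[CH:1]=[N:3][O:2][CH2:9]1`

`FC(F)(F)[C:1]#[N+:3][O-:2].N#CC[N:4]=[CH2:9]>>N#CC[N:4]1[C:1](C(F)(F)F)=[N:3][O:2][CH2:9]1`

The two reactions shown share their class: either one, taken from left to right as drawn, is a 1,3-dipolar cycloaddition of a nitrile oxide to an imine.

One group is changed between the two reactions: C1 carries a hydrogen atom in the hydrogen member and a trifluoromethyl group in the trifluoromethyl member. The left-hand side of each reaction holds two separate molecules. One is the nitrile oxide, with C1 triple-bonded to N3 and N3 bonded to O2; N3 carries a formal positive charge and O2 a formal negative one. The other is the imine, the same molecule in both members, with N4 double-bonded to the methylene carbon C9 and a cyanomethyl group on N4. The right-hand side of each reaction holds one molecule, built on a five-membered ring that runs C1, N3, O2, C9, N4 and back to C1. Two new bonds stand there that the left-hand side does not have: C1-N4 and O2-C9. No bond is lost outright. C1-N3 drops to a double bond, N4-C9 drops to a single bond, and the two formal charges are gone. C9 now has both O2 and N4 as neighbours, and C1 has both N3 and N4. On each side of the reaction, the changed group stands directly on C1, itself an atom whose bonds change.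

Structures are not part of the comparison: reactants and products are those optimised at B3LYP-D3(BJ)/def2-SVP for both levels; which member has the lower, that is the more negative, reaction energy is said only for differences above 1.0 kcal/mol; the four reaction energies are electronic energies, computed for the gas phase; for both members the reaction energy is taken between the separate, relaxed molecules of the two sides, right-hand side less left-hand side.

At B3LYP-D3(BJ)/def2-SVP, -40.0 kcal/mol is computed as the reaction energy of the hydrogen member, -42.5 kcal/mol as that of the trifluoromethyl member; the trifluoromethyl member's reaction energy is the lower of the two, by 2.5 kcal/mol.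

At B3LYP-D3(BJ)/def2-TZVP the hydrogen member shows a reaction energy of -35.8 kcal/mol, the trifluoromethyl member one of -36.4 kcal/mol; neither is named as the lower, since 0.6 kcal/mol is too close to call.

The trifluoromethyl member's reaction energy less the hydrogen member's equals the energy of an exchange on paper, in which the trifluoromethyl member's reaction runs forwards and the hydrogen member's backwards.

From B3LYP-D3(BJ)/def2-SVP to B3LYP-D3(BJ)/def2-TZVP, +4.2 kcal/mol is the shift of the hydrogen member's reaction energy and +6.1 kcal/mol that of the trifluoromethyl member's; the difference was -2.5 kcal/mol and becomes -0.6 kcal/mol: a change of 1.9 kcal/mol.

Within the class (81 counted pairs from 67 reactions), this change of level shifts a reaction energy by 5.4 kcal/mol and the difference within a pair by 0.6 kcal/mol, median sizes; in eight pairs out of ten the difference changes by at most 1.3 kcal/mol; a lower member can be named at B3LYP-D3(BJ)/def2-SVP in 67 pairs: at B3LYP-D3(BJ)/def2-TZVP the same member is lower in 59, the other in none, and the call is too close in 8; the pairs counted for the class include this pair.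

For a pair of the class that was not counted, the difference at B3LYP-D3(BJ)/def2-SVP serves as the estimate at B3LYP-D3(BJ)/def2-TZVP, to within 1.3 kcal/mol eight times out of ten; the ranking is kept in 59 of 67 ranked pairs; for a single reaction energy the median shift is 5.4 kcal/mol: at least twice a difference's 0.6 kcal/mol; the counts compare one setting with the other and give no verdict on either level.

This pair's own difference changes by 1.9 kcal/mol between the two settings, outside the rule's 1.3 kcal/mol; at B3LYP-D3(BJ)/def2-SVP the lower reaction energy belongs to the trifluoromethyl member; at B3LYP-D3(BJ)/def2-TZVP the call is too close.

How often such an estimate holds was counted on some computed cases of the class; for further cases it may hold less often.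

With the geometries unchanged, a better level, ωB97M-V/def2-TZVP, gives reaction energies of -44.1 kcal/mol for the hydrogen member and -46.8 kcal/mol for the trifluoromethyl member. By those values the trifluoromethyl member has the lower reaction energy.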